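What could the forecaster see? Let us put it on the board: the two structures, the bonds that change, the level and the medium. It could see no number of the calculation. Here is the reaction as drawn: `C[NH:4][CH:8]1CN=[CH:5][O:2]1>>C[NH:4]/[CH:5]=N\C[CH:8]=[O:2]`. On the left we have a five-membered ring of O2, C5, the ring nitrogen, a methylene carbon and C8. C5 carries a double bond to the ring nitrogen, and C8 carries the methylamino group through N4. On the right the ring is open, N4 sits on C5, and C8 and O2 make up an aldehyde. So N4-C5 forms, C5-O2 breaks, C8-N4 breaks, and C8-O2 rises to a double bond.

The forecaster pictured N4 swinging over to C5 across a ring of four atoms. It reasoned that three bonds changing at once in such an array should be costly. It thought that C5 would be an electrophilic target for the incoming amine, and that O2 would fold its electrons into the new carbonyl at C8. It also expected C8 to give up its nitrogen readily. The forecaster judged that bringing N4 onto C5 with O2 still partly bonded would be the main expense, and that this expense should outweigh the help from the groups. At the saddle point it expected C5-O2 to be well stretched and N4-C5 to be still long. The forecaster reasoned that bond making and bond breaking should be roughly balanced, so the transition state should sit in the middle of the path.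

Now we turn to the calculation. Energies are given in electronic energy at ωB97M-V/def2-TZVP//B3LYP-D3(BJ)/def2-SVP in the gas phase, unless something else is named, and a barrier is counted from the minimum at the reactant end of the path. How high is the climb? The barrier in electronic energy above the minimum at the reactant end of the path in the gas phase, always with the saddle point and the minima on both sides as optimised at B3LYP-D3(BJ)/def2-SVP, comes to 66.2 kcal/mol at B3LYP-D3(BJ)/def2-SVP, 70.1 kcal/mol at M06-2X/def2-TZVP and 68.4 kcal/mol at ωB97M-V/def2-TZVP. The blind forecast of 38.0 kcal/mol for the barrier in electronic energy above the minimum at the reactant end of the path at ωB97M-V/def2-TZVP//B3LYP-D3(BJ)/def2-SVP in the gas phase came out 30.4 kcal/mol too low. Next comes a reaction energy of 5.9 kcal/mol in electronic energy between the minima at the two ends of the path at ωB97M-V/def2-TZVP//B3LYP-D3(BJ)/def2-SVP in the gas phase.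

We can now look at the geometry, bond by bond. The product has N4-C5 at 1.36 Å at the product end of the path. On the way there the calculation has N4-C5 at 1.89 Å at the transition state. The forecast of 1.75 Å for N4-C5 came out 0.14 Å too short, which counts as a hit. The carbon-oxygen bond of the ring starts as C5-O2 at 1.35 Å at the reactant end of the path. Then comes C5-O2 at 2.05 Å at the transition state. The forecast of 1.95 Å for C5-O2 came out 0.10 Å too short, which counts as a hit. The remaining bond on our list runs from C8-N4 at 1.43 Å at the reactant end of the path to C8-N4 at 1.52 Å at the transition state.

Lengths alone leave us wanting a scale for the bonds. Charges are IAO charges and bond orders are Wiberg bond orders in the IAO basis, at B3LYP-D3(BJ)/def2-SVP. With that on the board, the computed structure has N4-C5 with a bond order of 0.50 at the transition state, C5-O2 with a bond order of 0.35 and C8-N4 with a bond order of 0.86. The carbonyl of the coming aldehyde appears as C8-O2 with a bond order of 1.16. For the oxygen we write O2 with a charge of -0.36 e at the reactant end of the path beside O2 with a charge of -0.61 e at the transition state. For the amine nitrogen we write N4 with a charge of -0.38 e at the reactant end of the path beside N4 with a charge of -0.24 e at the transition state.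

How far has each bond come? N4-C5 has covered 40% of the way to its product bond order. C5-O2 has covered 68% of the way to its product bond order. C8-N4 has covered 18% of the way to its product bond order. At the transition state, N4-C5 is less advanced than C5-O2, and at the transition state, C8-N4 is less advanced than C5-O2. On average the three forming and breaking bonds stand at 42% of their change in bond order at the transition state, and the calculation adds a synchronicity of 0.69 at the transition state. Along the path C5-O2 changes before C8-N4, and along the path the bonds change in one stage. The blind forecast that the transition state would be central holds: the saddle point is central.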